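Which atoms of this nitrile sulfide and this alkyne end up bonded to each other, and what does the calculation say about the step?

Start with what stands on the reacting atoms in the drawing: `Clc1ccc([C:7]#[N+:2][S-:1])cc1.CC(C)(C)[C:6]#[CH:5]>>CC(C)(C)[c:6]1[s:1][n:2][c:7](-c2ccc(Cl)cc2)[cH:5]1`.

As drawn, from left to right, this step is a 1,3-dipolar cycloaddition of a nitrile sulfide to an alkyne.

Take the left side one molecule at a time. The nitrile sulfide, `[S-:1][N+:2]#[C:7]c1ccc(Cl)cc1`, is a chain of three atoms: C7 is joined to N2 by a triple bond, and N2 is joined to S1 by a single bond. N2 carries a positive formal charge and S1 a negative one. C7 has one further substituent, a para-chlorophenyl ring, and S1 has none. The alkyne, `[CH:5]#[C:6]C(C)(C)C`, is a terminal one. Its triple bond C5-C6 has one hydrogen on C5 and a tert-butyl group on C6.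

The product, `CC(C)(C)[c:6]1[cH:5][c:7](-c2ccc(Cl)cc2)[n:2][s:1]1`, is an isothiazole, a ring of five atoms with no formal charge anywhere in the molecule. Two bonds are new on this side. C7-C5 forms between the carbon of the nitrile sulfide and the hydrogen-bearing end of the alkyne. S1-C6 forms between the sulfur and the alkyne carbon that carries the tert-butyl group. No atom is lost, and no bond drawn on the left is gone. C7-N2 and C5-C6, both drawn triple on the left, stand as ring bonds on the right. The tert-butyl group on C6 stands next to S1, the para-chlorophenyl ring on C7 stands next to N2, and the hydrogen sits on C5, between these two substituted carbons.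

Each reaction energy is taken between the separate, relaxed molecules of the two sides; the geometries come from B3LYP-D3(BJ)/def2-SVP and stay the same at both levels; electronic energies in the gas phase are used throughout.

The reaction energy of this step is -81.4 kcal/mol at B3LYP-D3(BJ)/def2-SVP, -77.7 kcal/mol at B3LYP-D3(BJ)/def2-TZVP; the shift is +3.7 kcal/mol.

Among the 396 steps counted for this class, shifts run from +1.8 kcal/mol to +4.3 kcal/mol in eight cases of ten, with a median of +3.0 kcal/mol; this step is among those counted and lies inside that span.

With a further step of this class in hand, the estimate of the reaction energy at B3LYP-D3(BJ)/def2-TZVP is the value at B3LYP-D3(BJ)/def2-SVP plus 3.0 kcal/mol, allowing 1.3 kcal/mol, that span's farthest reach from its median; the margin tells how well the one level can stand in for the other in this class, not how accurate either is.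

Applied to this step, the rule turns -81.4 kcal/mol into -78.4 kcal/mol (plus 3.0 kcal/mol); the value computed at B3LYP-D3(BJ)/def2-TZVP is -77.7 kcal/mol; the difference, 0.7 kcal/mol, is inside the margin.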